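In `[CH2:9]=[NH+:8][CH2-:1].C[C:2](C)=[CH:3]CC#N>>C[C:2]1(C)[CH2:9][NH:8][CH2:1][C@H:3]1CC#N`, the alkene carbon C2 carries two methyl groups, while C3 carries one hydrogen and a cyanomethyl group. In the other molecule, C1 and C9 are methylene ends joined through N8, which bears one hydrogen; the drawing puts the positive charge on N8 and the negative charge on C1. As drawn, from left to right, this step is a 1,3-dipolar cycloaddition of an azomethine ylide to an alkene. Partner A is `[CH2:9]=[NH+:8][CH2-:1]`, which bears C1, N8 and C9, and partner B is `C[C:2](C)=[CH:3]CC#N`, which bears C2 and C3.

Two bonds form, C9-C2 and C1-C3. C9-N8 drops to a single bond, and so does C2-C3. The product is a ring of five atoms: C2, C9, N8, C1 and C3, with the two methyl groups on C2 and the cyanomethyl group on C3. Several questions stay open from the drawing alone. How far have the new bonds come at the transition state, and do they differ? Which partner gives electrons? What does it cost to bend each partner into shape?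

The optimised transition state is endo, the reference group being the cyanomethyl group. Its geometry has 2.44 Å for C9-C2 and 2.51 Å for C1-C3 at the transition state. For the electronic description, the bond orders are of Wiberg's kind, in the IAO basis and the charges are IAO charges, at B3LYP-D3(BJ)/def2-SVP. C9-C2 stands at 27% of its change in bond order at the transition state, and C1-C3 stands at 25% of its change in bond order. C9-C2 and C1-C3 are about equally far along at the transition state, and the step has a synchronicity of 0.97 at the transition state. The bonds of the two partners at this point show a C9-N8 bond order of 1.35 at the transition state, an N8-C1 bond order of 1.35 and a C2-C3 bond order of 1.60. This is an early transition state, and along the path the bonds change in one stage.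

Electron flow comes next. Partner A has given up 0.15 e of charge at the transition state, and partner B has taken up 0.15 e of charge at the transition state. Among the orbitals, the gap from the HOMO of partner B to the LUMO of partner A at B3LYP-D3(BJ)/def2-SVP, 7.2 eV, is larger than the gap from the HOMO of partner A to the LUMO of partner B at B3LYP-D3(BJ)/def2-SVP, 4.2 eV.

The remaining questions concern energy. For these, unless something else is named, barriers are counted from the separated molecules and given in electronic energy, in the gas phase, at ωB97M-V/def2-TZVP//B3LYP-D3(BJ)/def2-SVP. On the cost of bending, the electronic distortion energy of partner B at B3LYP-D3(BJ)/def2-SVP in the gas phase, 8.0 kcal/mol, is larger than that of partner A, 6.7 kcal/mol. Set against this cost is an electronic interaction energy of -19.7 kcal/mol between the two distorted partners at the transition state at B3LYP-D3(BJ)/def2-SVP in the gas phase.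

How high is the barrier? The complex of the two partners faces a barrier of 6.6 kcal/mol in electronic energy above the complex of the two partners at ωB97M-V/def2-TZVP//B3LYP-D3(BJ)/def2-SVP in the gas phase. The same saddle point corresponds to a barrier of -1.9 kcal/mol in electronic energy above the separated molecules at ωB97M-V/def2-TZVP//B3LYP-D3(BJ)/def2-SVP in the gas phase. Counted from the separated molecules this barrier is negative: the two first bind to a complex 8.5 kcal/mol below them, and the saddle point still lies below where they started.

Where does the step end? The path closes with a reaction energy that comes to -72.4 kcal/mol in electronic energy between the separate, relaxed molecules of the two sides at ωB97M-V/def2-TZVP//B3LYP-D3(BJ)/def2-SVP in the gas phase.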